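Notes to self on the blind forecast for this cycloaddition. What the forecaster could see: the two drawn structures, the bonds that change, the level and the medium. What it could not see: any number of the calculation. The reaction as drawn is `CC[C:9]#[N+:6][O-:8].C[N:5](C)/[CH:3]=[CH:1]/C=O>>CC[C:9]1=[N:6][O:8][C@@H:1](C=O)[C@@H:3]1[N:5](C)C`. For naming, partner A is `CC[C:9]#[N+:6][O-:8]`, which bears N6, O8 and C9, and partner B is `C[N:5](C)/[CH:3]=[CH:1]/C=O`, which bears C1, C3 and N5. From the drawing alone: C9-C3 forms and O8-C1 forms, so a five-membered ring closes in the product. The dimethylamino group sits on C3 and the formyl group on C1.

The forecast, retold briefly. The forecaster pictured the alkene as polarised by its two groups, with C3 expected to be the electrophilic end and C1 the nucleophilic end. It reasoned that the other molecule would be electrophilic at C9 and nucleophilic at O8. The forecaster argued that this orientation pairs the ends badly, so that charge transfer should stabilise the saddle point only weakly. It therefore expected a barrier somewhat above that of an addition to a simple alkene. On geometry, the forecaster reasoned that the carbon-carbon bond should be further along than the oxygen-carbon bond, because the carbon end of the dipole was thought to carry the larger frontier coefficient and the carbon-carbon bond would be the stronger of the two. It expected the polarisation of the alkene to sharpen that difference. So C9-C3 was guessed as the shorter distance and O8-C1 as the longer one. The forecaster judged that the dipole would already be bending and the alkene pyramidalising, so it expected a central transition state.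

Now the calculation, geometry before energy. The optimised saddle point has a C9-C3 distance of 2.01 Å at the transition state. On that carbon-carbon contact: the forecast of 2.15 Å for C9-C3 came out 0.14 Å too long, which counts as a hit. The other closing contact shows an O8-C1 distance of 2.32 Å. The forecast of 2.45 Å for O8-C1 came out 0.13 Å too long, which counts as a hit. For reference, the finished ring has a C9-C3 distance of 1.52 Å at the product end of the path and an O8-C1 distance of 1.43 Å.

Convention for the energies: the level is ωB97M-V/def2-TZVP//B3LYP-D3(BJ)/def2-SVP in the gas phase and the energies are given in electronic energy, unless something else is named; a barrier is counted from the separated molecules. Splitting the climb into its parts, it takes 24.2 kcal/mol of electronic energy to distort partner A into its transition-state shape at B3LYP-D3(BJ)/def2-SVP in the gas phase. Bending the alkene side takes 10.7 kcal/mol of electronic energy to distort partner B into its transition-state shape at B3LYP-D3(BJ)/def2-SVP in the gas phase. Against these stands an electronic interaction energy of -19.4 kcal/mol between the two distorted partners at the transition state at B3LYP-D3(BJ)/def2-SVP in the gas phase. How the climb depends on the method I want on one line for later: on the geometries optimised at B3LYP-D3(BJ)/def2-SVP, the saddle point's and those of the minima on both sides, the barrier in electronic energy above the separated molecules in the gas phase comes to 15.4 kcal/mol at B3LYP-D3(BJ)/def2-SVP, 19.0 kcal/mol at B3LYP-D3(BJ)/def2-TZVP, 15.3 kcal/mol at PBE0-D3(BJ)/def2-SVP, 19.0 kcal/mol at ωB97X-D/def2-SVP and 19.6 kcal/mol at ωB97M-V/def2-TZVP. As for the height of the barrier, the blind forecast of 15.0 kcal/mol for the barrier in electronic energy above the separated molecules at ωB97M-V/def2-TZVP//B3LYP-D3(BJ)/def2-SVP in the gas phase came out 4.6 kcal/mol too low. The other side of the profile is a reaction energy of -35.8 kcal/mol in electronic energy between the separate, relaxed molecules of the two sides at ωB97M-V/def2-TZVP//B3LYP-D3(BJ)/def2-SVP in the gas phase.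

Next question: how far have the two new bonds come at the saddle point? A definition is needed here: by bond order is meant the Wiberg bond order in the IAO basis, by charge the IAO charge, at B3LYP-D3(BJ)/def2-SVP. Then C9-C3 stands at 43% of its change in bond order at the transition state, and O8-C1 stands at 23% of its change in bond order. Put into one figure, on average the two forming bonds stand at 33% of their change in bond order. Where this places the saddle point along the path: the blind forecast that the transition state would be central does not hold: this is an early transition state.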